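`COC(=O)[C:1](C#N)=[N+:2]=[N-:7].CC[C:3]#[CH:5]`

Two bonds have to be made in this case, C1-C3 and N7-C5, and none is broken outright. The reaction is `COC(=O)[C:1](C#N)=[N+:2]=[N-:7].CC[C:3]#[CH:5]>>CC[C:3]1=[CH:5][N:7]=[N:2][C@:1]1(C#N)C(=O)OC`. In the diazo compound `COC(=O)[C:1](C#N)=[N+:2]=[N-:7]`, C1 carries a cyano group and a methyl ester group and is joined to N2, which in turn is joined to the terminal N7. In the alkyne `CC[C:3]#[CH:5]`, C3 bears the ethyl group and C5 bears a hydrogen atom. The carbon end of the diazo unit therefore meets the substituted alkyne carbon, and the terminal nitrogen meets the unsubstituted one. The ring of the product `CC[C:3]1=[CH:5][N:7]=[N:2][C@:1]1(C#N)C(=O)OC` has five members, C1, N2, N7, C5 and C3. As drawn, C1-N2 drops to a single bond, and the triple bond C3-C5 is a double bond in the product. In the transition state the reacting atoms form a ring of five atoms, and the ester carbonyl group is s-trans to the reacting C1-N2 double bond.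

The structures leave several matters open. How high is the barrier? Where on the path does the transition state lie? Do the bond changes come in one stage or in several? How long are the two new bonds near each end of the path?

Two conventions are needed for what comes next. For the energies, unless something else is named, an energy here is an electronic energy at B3LYP-D3(BJ)/def2-SVP in the gas phase, and a barrier is counted from the complex of the two partners. For the electronic descriptors, the bond orders are of Wiberg's kind, in the IAO basis and the charges are IAO charges.

The reactant end of the path is the place to look at the two separations between the partners, carbon to carbon and nitrogen to carbon. In the calculation, 4% into the stretch of the path in which the bonds change, the electronic energy at B3LYP-D3(BJ)/def2-SVP in the gas phase stands at 14.2 kcal/mol above the complex of the two partners; C1-C3 is 2.64 Å long (bond order 0.05), N7-C5 is 2.44 Å long (0.08).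

The next thing to locate is the summit. According to the computed path, the transition state lies at 36% of the stretch of the path in which the bonds change. In the terms of the bond changes, judged by how far the bond changes have come, the transition state is early. The energy at that summit amounts to a barrier of 22.7 kcal/mol in electronic energy above the complex of the two partners at B3LYP-D3(BJ)/def2-SVP in the gas phase. A single-point evaluation on the same geometry yields a barrier of 26.4 kcal/mol in electronic energy above the complex of the two partners at ωB97M-V/def2-TZVP//B3LYP-D3(BJ)/def2-SVP in the gas phase.

The question of staging can then be taken up. The analysis of the bond orders finds that along the path the bonds change in one stage. For each of the two new bonds a midpoint is available. For the carbon-carbon contact, C1-C3 reaches half of its change at 54% of the stretch of the path in which the bonds change. For the nitrogen-carbon contact, N7-C5 reaches half of its change at 49% of that stretch. The case supports no statement beyond these two values.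

What remains is the product side, where the same two separations and the energy are the quantities to inspect in the closing ring. There, 77% into the stretch of the path in which the bonds change, the electronic energy at B3LYP-D3(BJ)/def2-SVP in the gas phase stands at 2.6 kcal/mol below the complex of the two partners; C1-C3 is 1.88 Å long (bond order 0.74), N7-C5 is 1.66 Å long (0.90).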